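Which bonds have to be made and broken in `COB(OC)[C:1]1=[CH:6][C@@:7]2(Cl)[C:11](=O)[O:8][C@@H:2]1[CH:3]=[CH:9]2>>O=[C:11]=[O:8].COB(OC)[c:1]1[cH:2][cH:3][cH:9][c:7](Cl)[cH:6]1`, and what is each molecule on the two sides?

The step drawn here, read from left to right, is a retro-Diels-Alder loss of carbon dioxide from the bicyclic adduct of a 2-pyrone and an alkyne.

The bonds to break are C7-C11 and C2-O8, and no bond forms between atoms that are apart in the reactant. The reactant is a bicyclic lactone: a six-membered carbon ring spanned by an ester bridge of two atoms. C2 and C7 are its bridgeheads, joined along three paths: through C1 and C6, through C3 and C9, and through O8 and C11. C7 carries a chlorine atom and C2 a hydrogen atom. C11 carries a carbonyl oxygen beside its bond to O8. C1, bonded to C2, carries a boron atom with two methoxy groups. The reactant is drawn with double bonds at C6-C1 and C9-C3, one on each carbon path. On the product side stand two molecules. One is a benzene ring made up of C1, C2, C3, C9, C7 and C6, with the chlorine atom on C7, the boron atom and its two methoxy groups on C1, and C6 between those two carbons. C7-C9, C7-C6, C3-C2 and C2-C1, drawn single in the reactant, gain double-bond character as bonds of that ring. The other molecule is carbon dioxide, with C11 as its carbon and O8 and the carbonyl oxygen as its two oxygens. O8-C11 rises to a double bond.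

Both levels are run on one set of geometries, from B3LYP-D3(BJ)/def2-SVP; a reaction energy is the difference between the separate, relaxed molecules of the two sides; the comparison is of electronic energies in the gas phase. At M06-2X/def2-TZVP this step's reaction energy is -47.4 kcal/mol; at ωB97M-V/def2-TZVP it is -44.4 kcal/mol, a shift of +3.0 kcal/mol. For this class (367 counted steps), the median shift is +2.7 kcal/mol and eight of ten fall between +2.4 kcal/mol and +3.2 kcal/mol; this step, one of those counted, lies inside that span. As to a further step of the class, its reaction energy at M06-2X/def2-TZVP plus 2.7 kcal/mol stands for the one at ωB97M-V/def2-TZVP, with a margin of 0.5 kcal/mol (how far the span above reaches from its median); it is the shift's spread that the margin measures: how near either level comes to the true value is another matter. Worked on this step, -47.4 kcal/mol plus 2.7 kcal/mol makes -44.7 kcal/mol, where ωB97M-V/def2-TZVP gives -44.4 kcal/mol, 0.3 kcal/mol away, inside the margin.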